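On the left of `N#Cc1ccc(/[N:9]=[CH:6]/[O:3][c:5]2ccccc2)cc1>>N#Cc1ccc([N:9]([CH:6]=[O:3])[c:5]2ccccc2)cc1`, N9 carries a benzene ring with a cyano group para to it, and N9 is double-bonded to C6. C6 carries one hydrogen and O3. O3 links C6 to C5, the ring carbon of an unsubstituted phenyl group.

The step drawn here, read from left to right, is a Chapman rearrangement.

What kind of molecule is the reactant? It is an imidate of formic acid, neutral, with no formal charge on any atom. The reacting atoms form the chain N9, C6, O3, C5, with a phenyl group on oxygen and the cyano-substituted aryl group on nitrogen.

Which bonds change? C5-N9 forms, and C5-O3 breaks. O3-C6 rises to a double bond, and C6-N9 drops to a single bond. One bond therefore forms, one breaks and two change their order. C5 stays in its ring and exchanges O3 for N9 as its partner outside the ring.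

What stays as drawn? The bond from N9 to the cyano-substituted ring remains, and the hydrogen remains on C6. Both rings keep all their atoms, and the cyano group keeps its triple bond. Reactant and product are isomers: no atom enters or leaves.

What is new in the product? `N#Cc1ccc([N:9]([CH:6]=[O:3])[c:5]2ccccc2)cc1` is a formamide. N9 now bears both aryl rings and the formyl group, whose carbon C6 holds the hydrogen and the doubly bonded O3.

The geometries come from B3LYP-D3(BJ)/def2-SVP; the barriers, electronic energies in the gas phase, count from the reactant at its lowest located minimum. From M06-2X/def2-TZVP to ωB97M-V/def2-TZVP this step's barrier goes from 50.1 kcal/mol to 46.9 kcal/mol: by -3.2 kcal/mol. For that change the class's median is -3.0 kcal/mol over 102 steps computed alike; eight of ten lie between -3.7 kcal/mol and -2.7 kcal/mol; this step lies inside that span. A next step of this class computed alike: its barrier at M06-2X/def2-TZVP plus the class's median, give or take 0.7 kcal/mol, is what to expect at ωB97M-V/def2-TZVP: it held in eight of ten or more of these steps. For this step too the sum came within the allowance: 47.1 kcal/mol, 0.2 kcal/mol from its barrier at ωB97M-V/def2-TZVP.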